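`CCC1(CC)C[CH:4]([Se@@:6](C)=[O:7])[CH2:2]1`

One bond has to be made and two have to be broken: H2-O7 forms, H2-C2 breaks and C4-Se6 breaks, in the reaction `CCC1(CC)C[CH:4]([Se@@:6](C)=[O:7])[CH2:2]1>>CCC1(CC)C[CH:4]=[CH:2]1.C[Se:6][OH:7]`. The step drawn here, read from left to right, is a selenoxide syn elimination.

Check the drawing atom by atom, and take none of it on trust. The reactant holds a four-membered carbon ring. C2 and C4 are neighbours in that ring, and another ring carbon, bonded to C2, carries two ethyl groups. C4 bears the selenium atom Se6, which in turn carries a methyl group and the oxygen O7. H2 stands on C2. O7 and C2 are joined only through Se6 and C4.

Now the right-hand side. C2-C4 rises to a double bond within the ring, which stays four-membered. Se6 has parted from the ring and keeps O7 and its methyl group, Se6-O7 drops from a double to a single bond, and the former H2 now stands on O7. The drawing shows nothing changing at the two ethyl groups. It is silent, though, on when each bond moves and on what any of this costs.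

Terms come next. The level is B3LYP-D3(BJ)/def2-SVP in the gas phase, the energies are given in electronic energy and a barrier is counted from the minimum at the reactant end of the path, unless something else is named. Bond orders are Wiberg bond orders in the IAO basis.

Near the start, how far is H2 from O7? 4% into the stretch of the path in which the bonds change, the electronic energy at B3LYP-D3(BJ)/def2-SVP in the gas phase stands at 6.2 kcal/mol above the minimum at the reactant end of the path; H2-O7 is 1.97 Å long (bond order 0.05), H2-C2 is 1.11 Å long (0.89), C4-Se6 is 2.18 Å long (0.77).

Where does the transition state lie? 47% of the stretch of the path in which the bonds change lies before the transition state. And what do H2-O7, H2-C2 and C4-Se6 look like at that top? 47% into the stretch of the path in which the bonds change, the electronic energy at B3LYP-D3(BJ)/def2-SVP in the gas phase stands at 22.6 kcal/mol above the minimum at the reactant end of the path; H2-O7 is 1.27 Å long (bond order 0.42), H2-C2 is 1.34 Å long (0.47), C4-Se6 is 2.50 Å long (0.42). How far have the three bonds got there? The three forming and breaking bonds have made 51% of their change in bond order at the transition state, on average: by that measure (under 40% early, over 60% late) it is central; where it lies on the way, in per cent of the stretch, is another measure.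

How high is that top, and does one number deserve trust on its own? The climb comes out as a 22.6 kcal/mol barrier at B3LYP-D3(BJ)/def2-SVP in the gas phase, in electronic energy, above the minimum at the reactant end of the path. Beside it stands a 30.2 kcal/mol barrier at ωB97M-V/def2-TZVP//B3LYP-D3(BJ)/def2-SVP in the gas phase, in electronic energy, above the minimum at the reactant end of the path.

Further along, does the former H2 belong to O7 or to C2? 75% into the stretch of the path in which the bonds change, the electronic energy at B3LYP-D3(BJ)/def2-SVP in the gas phase stands at 12.0 kcal/mol above the minimum at the reactant end of the path; H2-O7 is 0.99 Å long (bond order 0.77), H2-C2 is 1.81 Å long (0.09), C4-Se6 is 2.69 Å long (0.14). The point at 75% of that stretch is not the path's end: its energy stands 10.5 kcal/mol above the minimum at the product end of the path. The calculation gives a 1.5 kcal/mol reaction energy at B3LYP-D3(BJ)/def2-SVP in the gas phase, in electronic energy, between the minima at the two ends of the path.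

Do H2-C2 and H2-O7 change together, or one after the other? Along the path H2-C2 and H2-O7 change together. And C4-Se6, the remaining bond: by what point of the stretch has it made half of its change? C4-Se6 has made half of its change by 47% of the stretch of the path in which the bonds change.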